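`C[CH:2](CN(N)[C:6](O)=[O:9])[OH:7]`

On C2 of the reactant sit a methyl group, the hydrogen H2, a hydroxyl group and a methylene group; on C6 sit a hydroxyl group, the doubly bound oxygen O9 and a nitrogen that also bears an amino group. The step as drawn is `C[CH:2](CN(N)[C:6](O)=[O:9])[OH:7]>>C[C:2](CN(N)[CH:6](O)[OH:9])=[O:7]`. A class here gathers steps in which the same bonds change; in this step a carbon-hydrogen bond forms, a hydrogen-oxygen bond forms, a carbon-hydrogen bond breaks, a hydrogen-oxygen bond breaks, a carbon-oxygen single bond becomes a double bond and a carbon-oxygen double bond becomes a single bond; its fellow members are steps that start from one molecule, from two public data sets, recomputed here. The class takes in which changing bonds share an atom and leaves out all else in a structure; in size the members go up to 10 non-hydrogen atoms.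

What kind of molecule is the reactant? It holds a secondary alcohol at C2, with H7 on O7, and a carbamic acid at C6. The methylene group links C2 to the nitrogen, and the nitrogen carries C6.

Where do the two hydrogens pass? H2 passes from C2 to C6: C2-H2 breaks and C6-H2 forms. H7 passes from O7 to O9: O7-H7 breaks and O9-H7 forms. C2-O7 rises to a double bond, and C6-O9 drops to a single bond. At the saddle point the reacting atoms form a ring of six atoms.

What is new in the product? It has a ketone at C2, and C6 now bears the former H2, two hydroxyl groups and the nitrogen.

Barriers from the minimum at the reactant end of the path, in electronic energy, in the gas phase, on geometries optimised at B3LYP-D3(BJ)/def2-SVP. At M06-2X/def2-TZVP this step's barrier is 63.4 kcal/mol, at ωB97M-V/def2-TZVP 62.2 kcal/mol: a move by -1.2 kcal/mol. Among the 80 steps of its class computed alike the median move is -0.9 kcal/mol; between -1.5 kcal/mol and -0.3 kcal/mol lie eight of ten: this step lies inside that span. For a next step computed alike expect the barrier at ωB97M-V/def2-TZVP within 0.6 kcal/mol of its barrier at M06-2X/def2-TZVP plus the class's median: it held in eight of ten or more of these steps. Taken as it is, this step's barrier at M06-2X/def2-TZVP misses the one at ωB97M-V/def2-TZVP by 1.2 kcal/mol; once the median is added the distance is 0.3 kcal/mol (the sum: 62.5 kcal/mol): within the allowance. This step is itself among the 80 steps counted.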